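Let us put on the board what the forecaster could see, and what not. It had the two drawn structures, the list of bonds that change, and the question; it had no number of the calculation. The reactant is `C/[N:9]=[N+:5](/[NH-:8])[C:2](C)=O` and the product is `C/[N:9]=[N:5]/[NH:8][C:2](C)=O`. As drawn, the acetyl carbon C2 sits on N5, which carries a formal positive charge, and the neighbouring N8 carries a hydrogen and a formal negative charge. In the product both formal charges are gone and the acetyl group sits on N8. The bond N8-C2 forms and C2-N5 breaks, and C2, N5 and N8 are the three reacting atoms, so the acyl carbon moves from one nitrogen to the one next door.

From these structures the forecaster reasoned that cancelling two opposite charges should release much energy, so that the saddle point would lie on the reactant side. It thought that the carbonyl carbon would invite attack by the lone pair on N8, which it pictured as waiting two bonds away. The forecaster pictured a bridged triangle in which the carbon would be bound to both nitrogens at once. It reasoned that this small ring would cost something, while the driving force and the positive nitrogen as a leaving group should keep the climb within reach. For the geometry it expected the breaking bond to be somewhat stretched, and it expected the forming bond to be the longer of the two.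

Now we turn to the optimised saddle point, and we take the geometry before any energy. The bond to the old nitrogen starts from a C2-N5 distance of 1.53 Å at the reactant end of the path, and the calculation finds a C2-N5 distance of 1.70 Å at the transition state. The forecast of 1.70 Å for C2-N5 is exactly the calculated value and counts as a hit. On the other side of the triangle we read an N8-C2 distance of 1.84 Å, on the way to an N8-C2 distance of 1.39 Å at the product end of the path. For this contact, the blind forecast of 1.92 Å for N8-C2 at the transition state is 0.08 Å longer than the calculated value and counts as a hit.

Next we ask how far the electrons have gone, and we need a convention for that: by bond order is meant the Wiberg bond order in the IAO basis, by charge the IAO charge, at B3LYP-D3(BJ)/def2-SVP. In the computed structure we have N8-C2 with a bond order of 0.42 at the transition state and C2-N5 with a bond order of 0.52. On the scale from reactant to product, the two forming and breaking bonds have made 36% of their change in bond order on average, and N8-C2 and C2-N5 are about equally far along at the transition state. As to where the saddle point lies on the path, the blind forecast that the transition state would be early holds: the saddle point is early.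

What remains on the board is the height of the climb. One word on conventions: the level is ωB97M-V/def2-TZVP//B3LYP-D3(BJ)/def2-SVP in the gas phase and the energies are given in electronic energy, unless something else is named; a barrier is counted from the minimum at the reactant end of the path. The acyl shift comes out with a barrier of 20.1 kcal/mol in electronic energy above the minimum at the reactant end of the path at ωB97M-V/def2-TZVP//B3LYP-D3(BJ)/def2-SVP in the gas phase. Set against that number, the blind forecast of 14.0 kcal/mol for the barrier in electronic energy above the minimum at the reactant end of the path at ωB97M-V/def2-TZVP//B3LYP-D3(BJ)/def2-SVP in the gas phase lies 6.1 kcal/mol under the calculated value.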